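"When someone quotes the barrier for this carbon dioxide loss, which number do they actually mean?"

Let us start with the drawing, and then take the energies one at a time: `O=[C:5]1[C@H:8]2[C@H](c3ccc(Br)cc3)C[C@H:7]([CH:9]=[CH:6]2)[O:2]1>>O=[C:5]=[O:2].Brc1ccc([C@@H]2C[CH:7]=[CH:9][CH:6]=[CH:8]2)cc1`. The carbonyl carbon C5 carries its oxygen and is bonded to O2 and C8. O2 in turn sits on C7. Next to C8 stands the carbon with the bromophenyl group, and next to C7 stands a methylene group, and these two carbons are bonded to each other. The third bridge is the alkene, with C6 on C8 and C9 on C7.

The step drawn here, read from left to right, is a retro-Diels-Alder loss of carbon dioxide from the bicyclic adduct of a 2-pyrone and an alkene.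

Two bonds break, C8-C5 and C7-O2. In the drawn product, C8-C6 and C9-C7 are double bonds, O2-C5 has become a double bond of carbon dioxide, and C6-C9 drops to a single bond.

So your question splits in three. How high is the saddle point? What happens to that figure as we pass from one kind of energy to the next? From which zero do we count?

For the figures that come now, the level is ωB97M-V/def2-TZVP//B3LYP-D3(BJ)/def2-SVP in the gas phase and the energies are given in electronic energy, unless something else is named; a barrier is counted from the reactant at its lowest located minimum.

The bare electronic climb comes out as a barrier of 38.4 kcal/mol in electronic energy above the reactant at its lowest located minimum at ωB97M-V/def2-TZVP//B3LYP-D3(BJ)/def2-SVP in the gas phase.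

With zero-point energy included, the calculation has a barrier of 35.7 kcal/mol in electronic energy with zero-point energy above the reactant at its lowest located minimum at ωB97M-V/def2-TZVP//B3LYP-D3(BJ)/def2-SVP in the gas phase.

The next kind is enthalpy. The enthalpy of activation is the enthalpy of the saddle point minus that of the reactant, with vibrational and thermal terms included alongside the electronic energy.

For this step the calculation has a barrier of 36.1 kcal/mol in enthalpy above the reactant at its lowest located minimum at ωB97M-V/def2-TZVP//B3LYP-D3(BJ)/def2-SVP in the gas phase.

Free energy comes next, as a barrier of 35.1 kcal/mol in free energy (harmonic, 1 atm) above the reactant at its lowest located minimum at ωB97M-V/def2-TZVP//B3LYP-D3(BJ)/def2-SVP in the gas phase.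

Treating the low modes after Grimme brings a barrier of 35.2 kcal/mol in free energy (low modes after Grimme, 1 atm) above the reactant at its lowest located minimum at ωB97M-V/def2-TZVP//B3LYP-D3(BJ)/def2-SVP in the gas phase.

The standard state is the last choice on our way through the kinds of energy. The harmonic treatment then carries a barrier of 35.1 kcal/mol in free energy (harmonic, 1 M) above the reactant at its lowest located minimum at ωB97M-V/def2-TZVP//B3LYP-D3(BJ)/def2-SVP in the gas phase.

The Grimme treatment carries a barrier of 35.2 kcal/mol in free energy (low modes after Grimme, 1 M) above the reactant at its lowest located minimum at ωB97M-V/def2-TZVP//B3LYP-D3(BJ)/def2-SVP in the gas phase.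

Now the zero. Everything so far starts from the reactant's lowest minimum. The path has an end point of its own, and from there the climb is a barrier of 38.4 kcal/mol in electronic energy above the minimum at the reactant end of the path at ωB97M-V/def2-TZVP//B3LYP-D3(BJ)/def2-SVP in the gas phase.

And where does the step lead? The path ends with a -8.4 kcal/mol reaction energy in electronic energy between the minima at the two ends of the path at B3LYP-D3(BJ)/def2-SVP in the gas phase.

It also carries a -5.3 kcal/mol reaction energy in electronic energy between the minima at the two ends of the path at ωB97M-V/def2-TZVP//B3LYP-D3(BJ)/def2-SVP in the gas phase.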